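Start with the drawing: `CC[N+:8](=[CH2:2])[O-:9].COC(OC)[C:1]#[CH:3]>>CC[N:8]1[CH2:2][CH:3]=[C:1](C(OC)OC)[O:9]1`. An ethyl group sits on N8, which bears the positive formal charge, and O9 next to it bears the negative one. C2 is a methylene end. In the other partner, C3 is the alkyne carbon that carries a hydrogen, and C1 carries a carbon with two methoxy groups on it.

As drawn, from left to right, this step is a 1,3-dipolar cycloaddition of a nitrone to an alkyne.

Two bonds form, C2-C3 and O9-C1. C2-N8 drops to a single bond, and C1-C3 drops from a triple to a double bond. The product holds a ring of five atoms, with N8 and O9 as neighbours in it.

How high is the barrier to all this? Before that question means anything, two more have to be answered: which kind of energy is meant, and counted from what? Take the plainest convention to begin with: what follows is electronic energy at ωB97M-V/def2-TZVP on geometries from B3LYP-D3(BJ)/def2-SVP in the gas phase, with each barrier counted from the separated molecules, wherever nothing else is named. On that footing the calculation has a barrier of 11.0 kcal/mol at ωB97M-V/def2-TZVP//B3LYP-D3(BJ)/def2-SVP in the gas phase, in electronic energy, above the separated molecules.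

Is the bare electronic energy enough? Zero-point energy is the vibrational energy that a molecule keeps even in its lowest vibrational level. With that term included, the saddle point comes out with a barrier of 12.4 kcal/mol at ωB97M-V/def2-TZVP//B3LYP-D3(BJ)/def2-SVP in the gas phase, in electronic energy with zero-point energy, above the separated molecules. What about enthalpy? Here the calculation has a barrier of 11.8 kcal/mol at ωB97M-V/def2-TZVP//B3LYP-D3(BJ)/def2-SVP in the gas phase, in enthalpy, above the separated molecules.

And free energy, the quantity a sceptic asks for next? The computed value is a barrier of 25.5 kcal/mol at ωB97M-V/def2-TZVP//B3LYP-D3(BJ)/def2-SVP in the gas phase, in free energy (harmonic, 1 atm), above the separated molecules. Does the treatment of low modes matter? With it, the result is a barrier of 26.0 kcal/mol at ωB97M-V/def2-TZVP//B3LYP-D3(BJ)/def2-SVP in the gas phase, in free energy (low modes after Grimme, 1 atm), above the separated molecules. The standard state is one further choice to check. Changed to a molar one, the two free energies appear as a barrier of 23.6 kcal/mol at ωB97M-V/def2-TZVP//B3LYP-D3(BJ)/def2-SVP in the gas phase, in free energy (harmonic, 1 M), above the separated molecules and a barrier of 24.1 kcal/mol at ωB97M-V/def2-TZVP//B3LYP-D3(BJ)/def2-SVP in the gas phase, in free energy (low modes after Grimme, 1 M), above the separated molecules.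

The zero needs the same scrutiny. The two partners also form a complex, and the count can begin there. From that minimum the calculation has a barrier of 16.5 kcal/mol at ωB97M-V/def2-TZVP//B3LYP-D3(BJ)/def2-SVP in the gas phase, in electronic energy, above the complex of the two partners. Free energy from the same complex gives a barrier of 19.8 kcal/mol at ωB97M-V/def2-TZVP//B3LYP-D3(BJ)/def2-SVP in the gas phase, in free energy (harmonic, 1 atm), above the complex of the two partners.

How far apart do the two zeros lie?

Counted from the complex of the two partners the barrier in electronic energy at B3LYP-D3(BJ)/def2-SVP in the gas phase is 8.1 kcal/mol higher than counted from the separated molecules. One caution: in a basis of this size each partner borrows the other's basis functions once the two are close, which lowers the complex and the transition state by a few kcal/mol against the separated molecules (basis-set superposition).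

Where does the step lead?

The path ends with a reaction energy of -47.0 kcal/mol at ωB97M-V/def2-TZVP//B3LYP-D3(BJ)/def2-SVP in the gas phase, in electronic energy, between the minima at the two ends of the path. The step also shows a reaction energy of -44.9 kcal/mol at B3LYP-D3(BJ)/def2-SVP in the gas phase, in electronic energy, between the minima at the two ends of the path.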